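Look at what the forecaster had in front of it: the structures and the bonds that change, which is what you have now. It had no number from the calculation. Here is the step as drawn: `[CH:5](/[C@H](C(C(=O)O)C(O)=O)c1ccc(cc1)Cl)=[C:3](/[O:2][CH2:6][CH:9]=[CH2:1])c1ccc(Br)cc1>>C(C([C@H](c1ccc(Cl)cc1)[C@@H:5]([CH2:1][CH:9]=[CH2:6])[C:3](=[O:2])c1ccc(cc1)Br)C(O)=O)(=O)O`

The drawing shows a Claisen rearrangement of an allyl enol ether.

Read the structures with me. In the reactant, C3 bears the bromophenyl ring, is double-bonded to C5 and is single-bonded to O2. O2 is bonded to C6 of the allyl group, whose terminal carbon is C1. C5 bears a carbon that holds the chlorophenyl ring and a further carbon with two acid groups. In the product, C1 is bonded to C5 and C3 is a ketone carbon. So C1-C5 forms and C6-O2 breaks. C3-C5 turns into a single bond, and O2-C3 becomes a double bond. C9-C6 becomes double, and C1-C9 becomes a single bond.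

What did the forecaster make of this? The forecaster reasoned from the barrier of the unsubstituted parent. It reasoned that the aryl group on C3 should stabilise the developing enolate-type fragment and lower the barrier. It expected the substituent on C5 to offset part of that benefit. The forecaster concluded that the barrier should stand below the parent's.

And the two partial bonds? The forecaster reasoned that the new carbonyl should make the step release energy, so the transition state should come early for the new carbon-carbon bond. It expected bond breaking to be ahead of bond making. The aryl group should lengthen both partial bonds relative to the parent, and the substituent on C5 should keep C1-C5 long.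

Now the calculation. Both geometries and energies come from OrbMol v2, which is a neural network potential. The scale is gas-phase electronic energy, from the path's first minimum.

How high is the climb? This step has a barrier of 29.1 kcal/mol. The blind forecast of 27.0 kcal/mol for the barrier came out 2.1 kcal/mol too low. Set the product beside the reactant and you arrive at a reaction energy that comes to -18.5 kcal/mol between the path's two minima. The path began from a single starting conformer.

What do the bonds look like at the transition state? The Wiberg bond orders stem from GFN2-xTB. On the allyl side you find C9-C6 with a bond order of 1.37 at the transition state and C1-C9 with a bond order of 1.54. On the enol side you find C3-C5 with a bond order of 1.42 and O2-C3 with a bond order of 1.35. The bonds drawn as forming and breaking appear as C1-C5 with a bond order of 0.33 and C6-O2 with a bond order of 0.46.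

Now the distances, beginning with the carbon-oxygen bond. You read C6-O2 at 1.44 Å at the path's start and C6-O2 at 1.90 Å in the transition structure. The guess of 2.00 Å for C6-O2 turned out 0.10 Å too long. Turn to the new carbon-carbon bond, and here you have C1-C5 measuring 1.55 Å at the path's end and C1-C5 at 2.25 Å at the saddle point. The guess of 2.35 Å for C1-C5 was 0.10 Å too long. The potential approximates ωB97M-V with def2-TZVPD. One shift fitted to DFT on like steps lowered the energy of the saddle point by three tenths of a kcal/mol.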